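What happens to the atoms in this step, `CS[C:1](=[S:4])[O:2][CH2:8][CH2:3]c1ccc(C(C)=O)cc1>>CS[C:1]([SH:4])=[O:2].CC(=O)c1ccc([CH:3]=[CH2:8])cc1`?

H3-S4 has to form, and H3-C3 and C8-O2 have to break. The step drawn here, read from left to right, is a Chugaev elimination.

The left side holds one molecule, `CS[C:1](=[S:4])[O:2][CH2:8][CH2:3]c1ccc(C(C)=O)cc1`, a dithiocarbonate ester. S4 is its thione sulfur, drawn with a double bond to C1. A methylthio group sits on C1 as well. O2 is the ester oxygen, and it links C1 to the methylene carbon C8. C3 is the neighbouring methylene carbon of the chain, and it holds H3 and a benzene ring. That ring has an acetyl group para to the chain, so the hydrogen that moves stands on a benzylic carbon.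

The right side holds two molecules. One is `CS[C:1](=[O:2])[SH:4]`, a methylthio ester of dithiocarbonic acid, with a carbonyl group at C1 and a thiol group at S4. There, the former H3 is bonded to S4, which has lost its link to C3 by way of the chain. C1-S4 drops to a single bond. O2-C1 rises to a double bond, and O2 is now a carbonyl oxygen.

The other molecule is `[CH2:8]=[CH:3]c1ccc(C(C)=O)cc1`, a styrene with its acetyl group para to the vinyl group. C3-C8 rises to a double bond. C8 is the methylene end of that vinyl group, and C3 is the vinyl carbon on the benzene ring.

At the transition state, the reacting atoms form a ring of six atoms: H3, S4, C1, O2, C8 and C3.

For both reaction energies the reactant side's energy is taken off the product side's: a difference between the separate, relaxed molecules of the two sides; the geometries, the harmonic frequencies and the energies all come from one level, B3LYP-D3(BJ)/def2-SVP in the gas phase; the class is one in which one molecule becomes two. This step's reaction energy is 11.9 kcal/mol in electronic energy and 6.8 kcal/mol with zero-point energy: a correction of -5.1 kcal/mol. Zero-point energy is what vibrations hold even at absolute zero; two molecules made from one have fewer vibrations together than the one had. Leaving the class aside and counting all 8,144 computed steps in which one molecule becomes two, none larger than 24 non-hydrogen atoms, the correction has a median of -3.8 kcal/mol, and four in five lie between -5.0 kcal/mol and -2.4 kcal/mol; so a step of no known class is estimated by its electronic reaction energy less 3.8 kcal/mol, with 1.4 kcal/mol as the margin. For the 152 steps counted in this class alone the correction has a median of -5.0 kcal/mol and spans -5.5 kcal/mol to -4.5 kcal/mol in four cases of five; this step lies inside that range. The finer rule puts the reaction energy with zero-point energy of a further step of the class at its electronic reaction energy less 5.0 kcal/mol, margin 0.5 kcal/mol, as far as that range reaches from the median; a margin here is on the correction alone, not on the reaction energy's own accuracy. On this step, by the count of molecules alone, 11.9 kcal/mol less 3.8 kcal/mol gives 8.1 kcal/mol, 1.3 kcal/mol from the computed 6.8 kcal/mol: inside the count's margin of 1.4 kcal/mol. The class's rule, worked likewise: 11.9 kcal/mol less 5.0 kcal/mol gives 6.9 kcal/mol, 0.1 kcal/mol from the computed 6.8 kcal/mol, inside the class's margin of 0.5 kcal/mol; of the two the class's rule lands nearer.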